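Read the groups at the reacting atoms straight off the drawing: `C[C:5](CC#N)=[CH2:7].N#Cc1cccc([C:4](=[O:6])[O:10][OH:1])c1>>C[C@:5]1(CC#N)[CH2:7][O:1]1.N#Cc1cccc([C:4]([OH:6])=[O:10])c1`. What sits on the alkene? C5 carries a methyl group and a cyanomethyl arm, and C7 is a terminal methylene end with two hydrogens. And on the other molecule? C4 is a carbonyl carbon joined to a benzene ring that has a cyano group in the meta position; O6 is its carbonyl oxygen, and O10 is the peroxy oxygen bonded to it, with O1 and then H1 at the end of the chain. As drawn, from left to right, this step is an epoxidation of an alkene by a peracid (the Prilezhaev reaction).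

Now you take the two sides in turn. On the left you have the nitrile `[CH2:7]=[C:5](C)CC#N` and the peracid `N#Cc1cccc([C:4](=[O:6])[O:10][OH:1])c1`. On the right you have the epoxide `C[C@:5]1(CC#N)[CH2:7][O:1]1`, a three-membered ring with one oxygen, and the carboxylic acid `N#Cc1cccc([C:4](=[O:10])[OH:6])c1`. Which bonds are new? C7-O1 and C5-O1 form, closing the ring, and H1-O6 forms at the acid end. Which are gone? O1-O10 breaks, and O1 passes to the alkene carbons; O1-H1 breaks, and H1 passes to O6. What happens to the double bonds? C7-C5 drops to a single bond. At the acid end, C4-O6 drops to a single bond, and O10-C4 rises to a double bond.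

Reaction energies are differences between the separate, relaxed molecules of the two sides; the energies are electronic, in the gas phase; both levels are run on one set of geometries, from B3LYP-D3(BJ)/def2-SVP. This step's reaction energy reads -50.9 kcal/mol at B3LYP-D3(BJ)/def2-SVP and -52.5 kcal/mol at ωB97M-V/def2-TZVP; that is a shift of -1.6 kcal/mol. Among the 503 steps counted for this class, the shift has a median of -2.0 kcal/mol, eight of ten from -2.8 kcal/mol to -1.4 kcal/mol; this step is among those counted and lies inside that span. As to a further step of the class, its reaction energy at B3LYP-D3(BJ)/def2-SVP less 2.0 kcal/mol stands for the one at ωB97M-V/def2-TZVP, give or take 0.8 kcal/mol (how far the span above reaches from its median); what the margin covers is the shift's spread among the counted steps, not the error of either level. Worked on this step, -50.9 kcal/mol less 2.0 kcal/mol makes -52.9 kcal/mol; the value computed at ωB97M-V/def2-TZVP is -52.5 kcal/mol, a gap of 0.4 kcal/mol, inside the margin.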